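`C[Si:6](C)(C)[CH2:5][C:7](C1CC1)=[O:2]>>C[Si:6](C)(C)[O:2][C:7](C1CC1)=[CH2:5]`

`CC(C)O[C:7](=[O:2])[CH2:5][Si:6](C)(C)C>>CC(C)O[C:7]([O:2][Si:6](C)(C)C)=[CH2:5]`

Read from left to right, both reactions drawn here are of one class: each is a 1,3-shift of a silyl group from carbon to oxygen.

One change separates the two structures: the group on C7 is a cyclopropyl ring in the cyclopropyl member and an isopropoxy group in the isopropoxy member. The ring of the cyclopropyl member has three carbons. The cyclopropyl member starts as a ketone, with O2 double-bonded to C7 and the methylene carbon C5 as the neighbour of C7 on the other side. The isopropoxy member starts as an ester: C7 carries the same O2 and C5, and its third substituent is an oxygen that leads on to the isopropyl carbons. In both, C5 bears a trimethylsilyl group through Si6, which gives the chain Si6, C5, C7, O2. Si6-O2 forms and Si6-C5 breaks. C5-C7 rises to a double bond and C7-O2 drops to a single bond. The changed group stands on C7, an atom in neither the bond that forms nor the bond that breaks, and directly next to C5 and O2, the two atoms that do change their bond to silicon. The cyclopropyl member ends as a silyl enol ether with C5 as a terminal methylene. The isopropoxy member ends as a silyl ketene acetal, with O2 and the isopropoxy oxygen both on C7.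

One set of geometries, from B3LYP-D3(BJ)/def2-SVP, serves both levels; all barriers here are electronic energies in the gas phase; which barrier is the lower is said only for gaps over 1.0 kcal/mol; a barrier means, for both members, the height above the reactant at its lowest located minimum.

At B3LYP/def2-SVP the barrier is 33.8 kcal/mol for the cyclopropyl member and 39.8 kcal/mol for the isopropoxy member, a gap of 6.0 kcal/mol with the cyclopropyl member as the lower.

The barriers at B3LYP-D3(BJ)/def2-SVP are 34.1 kcal/mol for the cyclopropyl member and 40.1 kcal/mol for the isopropoxy member; between the two lies a gap of 6.0 kcal/mol, the cyclopropyl member being the lower.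

The cyclopropyl member's barrier moves by +0.3 kcal/mol from B3LYP/def2-SVP to B3LYP-D3(BJ)/def2-SVP, the isopropoxy member's by +0.3 kcal/mol; the gap, the isopropoxy member's barrier less the cyclopropyl member's, stays at +6.0 kcal/mol: unchanged to the tenth.

Taking the counted pairs of the class together, 196 pairs of 185 reactions, a single barrier moves by a median of 0.7 kcal/mol, the gap of a pair by a median of 0.5 kcal/mol, signs left aside; eight of ten gaps stay within 1.2 kcal/mol; among the 139 pairs with a called gap at B3LYP/def2-SVP the order is the same at B3LYP-D3(BJ)/def2-SVP for 109, the other way round for 2 and too close to call for 28; this pair is one of those counted.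

When a further pair of the class is taken up, the estimate of the gap at B3LYP-D3(BJ)/def2-SVP is the gap at B3LYP/def2-SVP, to within 1.2 kcal/mol in eight cases of ten; against a gap's 0.5 kcal/mol, a barrier's own median move is 0.7 kcal/mol: more, but not twice as much; none of these numbers says how accurate either level is.

The gap of this pair moves by 0.0 kcal/mol, which lies within the 1.2 kcal/mol that covers eight cases of ten; the cyclopropyl member has the lower barrier at B3LYP/def2-SVP and at B3LYP-D3(BJ)/def2-SVP alike: the order holds.

How often such an estimate holds was counted on some computed cases of the class; for further cases it may hold less often.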